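All bonds persist across this step, and the ethyl group on the ring nitrogen, the six-membered carbamate ring and the acrylic acid chain keep their places on both sides.

`CCN1C(=O)OC(C)(C)c2c[c:1]([CH3:6])[c:5](-[c:4]3[c:8]([O:10]C(F)(F)F)ccc(/C=C/C(=O)O)[cH:9]3)[cH:7]c21`

The moving part is the bond C4-C5, which joins the two benzene rings. C4 belongs to the ring that carries the trifluoromethoxy group and the acrylic acid chain, and C5 belongs to the ring fused to the carbamate ring. The step is the passage of two joined aromatic rings through one plane. Around C4-C5, C8 bears an ether oxygen, C9 bears a hydrogen, C1 bears a methyl group and C7 bears a hydrogen. In the flat form C8 lines up with C7, and C9 with C1. Only this passage was computed, not the one that brings C8 past C1.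

The forecaster took the methyl on C1 and the oxygen O10 on C8 as the groups that hold the rings apart, judging conjugation across the bond too weak a reward to pull them level, with the hydrogens on C7 and C9 leaving a little room short of perpendicular. The forecaster considered this passage the kinder of the two, as each bulky group meets a hydrogen and avoids the other bulky group. The methyl sliding past H9 on C9 seemed the harder contact, the methyl being rigid and wide. The passage of O10 by H7 on C7 seemed to cost less, as the oxygen is small and its trifluoromethyl group can stand perpendicular to its ring or swing away from the crowding. Even so, the forecaster saw H7 as somewhat buttressed by the neighbouring ring nitrogen and its ethyl group, which limits how far C7 can bend away. The acrylic acid chain and the carbamate ring were set aside as remote, with only slight electronic effects. Both contacts, the forecaster reasoned, must be absorbed at once through angle splaying, stretching of C4-C5 and ring bending, and the barrier was reckoned as the sum of the methyl passage and the cheaper oxygen passage.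

Read each energy as a gas-phase electronic energy and each barrier as the height above the first minimum. OrbMol v2, a neural network potential taught on ωB97M-V/def2-TZVPD results, gave the structures and energies; only one starting conformer was followed. The calculation finds a climb of 13.5 kcal/mol to the saddle point. 0.7 kcal/mol parts the two ends, which count as level. At the saddle point the angle between the two ring planes comes to 2°; it is about 65° before the turn and about 70° after the turn. The torsion C8-C4-C5-C1 measures 177° at the saddle point. Along the edge holding C8 and C7, the nearest approach on that side is O10···H7 at 1.99 Å. Along the opposite edge, through C9 and C1, the nearest approach on that side is H9···H6 at 1.89 Å. Before the turn the angle C4-C5-C1 is 121°, at the saddle point 125°, after the turn 120°. C4-C5 reads 1.51 Å at the saddle point, against 1.49 Å before the turn and 1.49 Å after the turn. The forecast can now be set against these results. The guess for the barrier, 13.0 kcal/mol, lay 0.5 kcal/mol too low. On the twist at the start the forecaster said 72°, which is about 7° too wide.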